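Look at the drawing first: `O=[C:2]=[C:4](F)F.CC[C:5]#[C:7]CC(C)C>>CC[C:5]1=[C:7](CC(C)C)[C:2](=O)[C:4]1(F)F`. On the left-hand partner, C2 carries the oxygen and C4 carries both fluorines, and a double bond joins those two carbons. On the other partner the triple bond runs between C5 and C7, with an ethyl group on C5 and an isobutyl group on C7. Neither alkyne carbon bears a hydrogen. Reading across the arrow, C4-C5 forms and C2-C7 forms. C4-C2 drops to a single bond, and C7-C5, drawn triple on the left, stands double on the right. The product is a four-membered ring with a ketone in it, the two fluorines on the ring carbon next to the carbonyl, and the ethyl and isobutyl groups on the ring double bond. The step drawn here, read from left to right, is a [2+2] cycloaddition of a ketene with an alkyne to a cyclobutenone.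

Anyone planning this step wants numbers, and a barrier is always a barrier at some level. The saddle point and the minima on both sides were optimised at B3LYP-D3(BJ)/def2-SVP, and each other level here is a single point on those geometries. That leaves plain questions. How high is the barrier at the level that found the geometry? What does each single point give for it? And how far does each one shift it?

To keep the bookkeeping straight, here the level is B3LYP-D3(BJ)/def2-SVP in the gas phase, energies are told in electronic energy and a barrier is measured from the complex of the two partners, save where something else is named. The calculation gives a barrier that comes to 5.0 kcal/mol in electronic energy above the complex of the two partners at B3LYP-D3(BJ)/def2-SVP in the gas phase. The first single point has a barrier that comes to 6.1 kcal/mol in electronic energy above the complex of the two partners at M06-2X/6-31G(d)//B3LYP-D3(BJ)/def2-SVP in the gas phase. A second basis set on that method brings a barrier that comes to 6.4 kcal/mol in electronic energy above the complex of the two partners at M06-2X/def2-TZVP//B3LYP-D3(BJ)/def2-SVP in the gas phase. The remaining single point, on a different method, has a barrier that comes to 1.2 kcal/mol in electronic energy above the complex of the two partners at PBE0-D3(BJ)/def2-TZVP//B3LYP-D3(BJ)/def2-SVP in the gas phase.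

Now the other number a planner looks at, the reaction energy. The optimisation level itself comes with a -66.1 kcal/mol reaction energy in electronic energy between the minima at the two ends of the path at B3LYP-D3(BJ)/def2-SVP in the gas phase. The first single point has a -68.1 kcal/mol reaction energy in electronic energy between the minima at the two ends of the path at M06-2X/6-31G(d)//B3LYP-D3(BJ)/def2-SVP in the gas phase. The second basis set brings a -63.6 kcal/mol reaction energy in electronic energy between the minima at the two ends of the path at M06-2X/def2-TZVP//B3LYP-D3(BJ)/def2-SVP in the gas phase. The remaining single point has a -72.7 kcal/mol reaction energy in electronic energy between the minima at the two ends of the path at PBE0-D3(BJ)/def2-TZVP//B3LYP-D3(BJ)/def2-SVP in the gas phase.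

Now the shifts in the barrier, taken in the same order of levels. Set against B3LYP-D3(BJ)/def2-SVP, M06-2X/6-31G(d)//B3LYP-D3(BJ)/def2-SVP raises the barrier, counted from the complex of the two partners, by 1.1 kcal/mol; both barriers are in electronic energy in the gas phase. With the second basis set, set against B3LYP-D3(BJ)/def2-SVP, M06-2X/def2-TZVP//B3LYP-D3(BJ)/def2-SVP raises the barrier, counted from the complex of the two partners, by 1.4 kcal/mol; both barriers are in electronic energy in the gas phase. Last in the order, set against B3LYP-D3(BJ)/def2-SVP, PBE0-D3(BJ)/def2-TZVP//B3LYP-D3(BJ)/def2-SVP lowers the barrier, counted from the complex of the two partners, by 3.8 kcal/mol; both barriers are in electronic energy in the gas phase.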